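I start where the forecaster started, with `[CH2:1]=[CH:4]C(C)[CH2:6][C:9]([NH2:2])=O` going to `[CH3:1][CH:4]([NH2:2])C(C)[CH:6]=[C:9]=O`. The forecaster pictured one six-centre group transfer. I read the drawing for myself. N2 sits on C9, the carbonyl carbon. H6 sits on C6, the carbon next to that carbonyl. C4 and C1 are the two alkene carbons, and C1 is the terminal one. C1-H6 forms. N2-C4 forms. C6-H6 breaks. C9-N2 breaks. The reacting atoms are N2, C9, C6, H6, C1 and C4.

Now the forecaster's argument, step by step. The forecaster reasoned that the main cost would lie in breaking the amide carbon-nitrogen bond. It reasoned that the ketene left over would be poor compensation for the lost amide. The forecaster argued that the new bonds at C4 and C1 would not repay that loss. The forecaster concluded that the transition state should lie toward the product side, and so it guessed a late one. Both breaking bonds were expected to be clearly stretched there. The hydrogen was expected to be about midway in flight. The forecaster thought that the carbon-nitrogen bond would be further gone, since the nitrogen would have to reach across the ring to C4. For the barrier the forecaster thought of related pyrolytic eliminations from esters and amides. It reasoned that this case should sit at the upper end of that family, since the alkene acceptor would be unactivated.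

I commit to that as the expectation and move to the optimised saddle point. The reacting atoms form a ring of six atoms there, and the structure has a single imaginary frequency of 581i cm-1. I take the hydrogen's old bond to begin with. The reactant has C6-H6 at 1.10 Å at the reactant end of the path. The saddle point has C6-H6 at 1.20 Å at the transition state. The forecast of 1.35 Å for C6-H6 came out 0.15 Å too long, which counts as a hit.

Next, the amide bond. It starts as C9-N2 at 1.36 Å at the reactant end of the path. At the saddle point I find C9-N2 at 1.63 Å at the transition state. On this distance, the forecast of 1.95 Å for C9-N2 came out 0.32 Å too long.

The two forming bonds come next. The saddle point shows N2-C4 at 1.55 Å and C1-H6 at 1.86 Å.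

How far has each bond come? A definition is needed here: by bond order is meant the Wiberg bond order in the IAO basis, by charge the IAO charge, at B3LYP-D3(BJ)/def2-SVP. Then I go bond by bond. N2-C4 has made 85% of its change in bond order at the transition state. C9-N2 has made 44% of its change in bond order. C6-H6 has made 27% of its change in bond order, and C1-H6 has made 23% of its change in bond order. By both length and bond order, the hydrogen is less far along than the forecaster's guess of about midway. Over the set, the four forming and breaking bonds have made 45% of their change in bond order on average. That brings me to where the saddle point lies on the path: the blind forecast that the transition state would be late does not hold: this is a central transition state.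

What moves in the imaginary mode? C1-H6 makes up 81% of the stretching of the four forming and breaking bonds in the imaginary mode, and C6-H6 makes up 16% of the stretching of the four forming and breaking bonds in the imaginary mode.

Only the height remains. A convention comes with it: what follows is electronic energy at M06-2X/def2-TZVP on geometries from B3LYP-D3(BJ)/def2-SVP in the gas phase wherever nothing else is named, with each barrier counted from the minimum at the reactant end of the path. Two other levels I note in passing. One gives a barrier in electronic energy above the minimum at the reactant end of the path at B3LYP-D3(BJ)/def2-SVP in the gas phase that comes to 84.4 kcal/mol. Another gives a barrier in electronic energy above the minimum at the reactant end of the path at ωB97M-V/def2-TZVP//B3LYP-D3(BJ)/def2-SVP in the gas phase that comes to 84.2 kcal/mol. The number I keep is a barrier in electronic energy above the minimum at the reactant end of the path at M06-2X/def2-TZVP//B3LYP-D3(BJ)/def2-SVP in the gas phase that comes to 86.2 kcal/mol. The blind forecast of 58.0 kcal/mol for the barrier in electronic energy above the minimum at the reactant end of the path at M06-2X/def2-TZVP//B3LYP-D3(BJ)/def2-SVP in the gas phase came out 28.2 kcal/mol too low.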